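`Cc1[cH:4][cH:9][cH:8][nH:6]1`

Question: what does replacing the hydrogen on C8 by a methyl group do to the barrier of the shift of H4 from C4 to C9 in these two pyrroles?

Read the structures as drawn. In the hydrogen member, `Cc1[cH:4][cH:9][cH:8][nH:6]1`, the ring carbon next to C4 bears a methyl group and C8 bears a hydrogen. In the methyl member, `Cc1[cH:4][cH:9][c:8](C)[nH:6]1`, C8 bears a methyl group as well. C8 is bonded to C9 and to N6, one atom away from the carbon that receives H4. In both members C4-H4 breaks and C9-H4 forms, and the three atoms C4, H4 and C9 make up the ring of the transition state. The product `CC1=[C-:4][CH2:9][CH+:8][NH:6]1` is drawn with a negative formal charge on C4 and a positive one on C8, and `CC1=[C-:4][CH2:9][C+:8](C)[NH:6]1` has the same charges.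

The forecaster reasoned that positive charge would build up on C8 during the climb. A methyl group on that carbon was expected to spread this charge, while a hydrogen would offer no such help. The forecaster thought that the nitrogen would already share the charge, and it reasoned that the methyl effect should therefore be limited in size. The methyl group should also stay out of the way of the migrating hydrogen.

For the energies, unless something else is named, an energy here is an electronic energy at ωB97M-V/def2-TZVP on geometries from B3LYP-D3(BJ)/def2-SVP in the gas phase, and a barrier is counted from the minimum at the reactant end of the path. At this level of theory the barrier of the methyl member and that of the hydrogen member lie 0.6 kcal/mol apart, which counts as about the same. On the ranking, the forecast that the methyl member would have the lower barrier does not hold: the barrier for the hydrogen member, 83.2 kcal/mol, and that for the methyl member, 82.6 kcal/mol, are about the same. On its size, the forecast of 4.0 kcal/mol for the gap by which the methyl member would lie below the other came out 3.4 kcal/mol too large.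

Now the two transition states. C9 is the neighbour of the changed position, and C9-H4 is the bond to ask about at the outset. For the shares of change, the bond orders are of Wiberg's kind, in the IAO basis, at B3LYP-D3(BJ)/def2-SVP. The calculation gives that the two members are about the same in the C9-H4 distance, the share of its change in bond order that C9-H4 has made and the share of its change in bond order that C4-H4 has made, all at the transition state. Next comes the bond to C4, where at this level C4-H4 at the transition state of the hydrogen member, 1.50 Å, is longer than that bond at the transition state of the methyl member, 1.46 Å. Within the hydrogen member, the calculation gives that C9-H4 at the transition state of the hydrogen member, 1.19 Å, is shorter than C4-H4, 1.50 Å. As for the place on the path, the transition state is late in both members. Where does each step end? At this level the reaction energy in electronic energy between the minima at the two ends of the path at ωB97M-V/def2-TZVP//B3LYP-D3(BJ)/def2-SVP in the gas phase for the hydrogen member, 77.1 kcal/mol, is higher than that for the methyl member, 74.4 kcal/mol.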